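The 3-nitrophenyl member: `C[C:7]1=[C:8](c2cccc([N+](=O)[O-])c2)[CH2:4][O:5][S@:1](=O)[CH2:3]1>>C[C:7]([C:8](c1cccc([N+](=O)[O-])c1)=[CH2:4])=[CH2:3].O=[S:1]=[O:5]`. The 2-fluorophenyl member: `C[C:7]1=[C:8](c2ccccc2F)[CH2:4][O:5][S@:1](=O)[CH2:3]1>>C[C:7]([C:8](c1ccccc1F)=[CH2:4])=[CH2:3].O=[S:1]=[O:5]`. One class holds both reactions shown: taken from left to right as drawn, either one is a retro-hetero-Diels-Alder loss of sulfur dioxide from a sultine to a diene.

The single change between the two structures lies in the aryl group on C8: a 3-nitrophenyl group in the 3-nitrophenyl member, a 2-fluorophenyl group in the 2-fluorophenyl member. On the left-hand side of each reaction stands one molecule, a sultine whose six-membered ring runs through S1, O5, C4, C8, C7 and C3; C7 carries a methyl group, and S1 carries an oxygen outside the ring. The right-hand side holds two molecules: the open-chain diene, with C3 and C4 as its methylene ends, and sulfur dioxide, which contains S1 and O5. In both members the bonds C3-S1 and C4-O5 are lost, and the ring with them. C3-C7 and C8-C4, single on the left, are double on the right, and O5-S1, also single on the left, is double in sulfur dioxide. C7-C8, the double bond of the ring, is single on the right. The varied group stands directly on C8 on both sides, an atom whose bonds change. Counted from the ring carbon bonded to C8, the nitro group of the 3-nitrophenyl member occupies the third ring position, and the fluorine of the 2-fluorophenyl member occupies the second.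

Which member has the lower, that is the more negative, reaction energy is said only for differences above 1.0 kcal/mol; structures are not part of the comparison: reactants and products are those optimised at B3LYP-D3(BJ)/def2-SVP for both levels; neither the kind of energy nor the medium changes: each number is an electronic reaction energy in the gas phase; both reaction energies are defined alike: the difference between the separate, relaxed molecules of the two sides, with the left-hand side subtracted. At M06-2X/def2-TZVP, 12.1 kcal/mol is computed as the reaction energy of the 3-nitrophenyl member, 13.3 kcal/mol as that of the 2-fluorophenyl member; the 3-nitrophenyl member's reaction energy is the lower of the two, by 1.2 kcal/mol. Taken at ωB97M-V/def2-TZVP, the reaction energy is 10.0 kcal/mol in the 3-nitrophenyl member's case and 11.0 kcal/mol in the 2-fluorophenyl member's; with a difference of 1.0 kcal/mol no lower member is named. Run the 2-fluorophenyl member's reaction forwards and the 3-nitrophenyl member's backwards, on paper: the energy of that exchange is the 2-fluorophenyl member's reaction energy less the 3-nitrophenyl member's. The 3-nitrophenyl member's reaction energy shifts by -2.1 kcal/mol between M06-2X/def2-TZVP and ωB97M-V/def2-TZVP; the 2-fluorophenyl member's shifts by -2.3 kcal/mol: the difference goes from +1.2 kcal/mol to +1.0 kcal/mol, a change of 0.2 kcal/mol. For this class the count runs over 240 pairs, which draw on 221 reactions: the median sizes are 1.9 kcal/mol for the shift of a reaction energy and 0.2 kcal/mol for the change of a difference; in eight pairs out of ten the change stays at 0.7 kcal/mol or less; of 108 pairs with a lower member at M06-2X/def2-TZVP, that member is still the lower at ωB97M-V/def2-TZVP in 101, the other one in none, and the call is too close in 7; that count includes this pair. For a pair of the class that was not counted, carry the difference at M06-2X/def2-TZVP over unchanged; eight times out of ten the difference at ωB97M-V/def2-TZVP lies within 0.7 kcal/mol of that; in 101 of the 108 ranked pairs the lower member stays the same; single reaction energies are shifted at least twice as much, 1.9 kcal/mol against 0.2 kcal/mol in the median; the accuracy of either level is not what these counts test. In this pair the difference changes by 0.2 kcal/mol, within the rule's 0.7 kcal/mol; and a ranking is possible at M06-2X/def2-TZVP (the 3-nitrophenyl member lower) but not at ωB97M-V/def2-TZVP.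

How often such an estimate holds was counted on some computed cases of the class; for further cases it may hold less often.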